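The bonds at stake in `COC(=O)[C@H]1[C@H](C(C)C)[C@@H:6]2[N:8]=[N:9][C@H:4]1[CH:2]=[N:7]2>>COC(=O)[C@H]1[C@H](C(C)C)[CH:6]=[N:7][CH:2]=[CH:4]1.[N:9]#[N:8]` are C4-N9 and N8-C6, and both break. What surrounds them in the reactant? C4 and C6 are its two bridgeheads, tied to each other by three bridges of two atoms each: N9 and N8 in one, C2 and N7 in another, and in the third the carbon with the ester group and the carbon with the isopropyl group.

What is left when those two bonds are gone? N8 and N9 leave as `[N:9]#[N:8]`, and N9-N8 rises to a triple bond. C4-C2 rises to a double bond, C6-N7 rises to a double bond, and N7-C2 drops to a single bond. The other product, `COC(=O)[C@@H]1C=CN=C[C@H]1C(C)C`, is a six-membered ring that still bears the ester group and the isopropyl group.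

The step drawn here, read from left to right, is a retro-Diels-Alder loss of dinitrogen from the bicyclic adduct of an azine and an alkene.

How high is the pass between these two ends? That question needs a way of counting. Unless something else is named, an energy here is an electronic energy at ωB97M-V/def2-TZVP on geometries from B3LYP-D3(BJ)/def2-SVP in the gas phase, and a barrier is counted from the reactant at its lowest located minimum. Counted in that way, the saddle point of this step carries a 10.3 kcal/mol barrier in electronic energy above the reactant at its lowest located minimum at ωB97M-V/def2-TZVP//B3LYP-D3(BJ)/def2-SVP in the gas phase.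

Does that figure stay put when the structures stay and the energy is taken at other levels? Five levels can stand side by side here. The barrier in electronic energy above the reactant at its lowest located minimum in the gas phase, always with the saddle point and the minima on both sides as optimised at B3LYP-D3(BJ)/def2-SVP, comes to 7.7 kcal/mol at B3LYP-D3(BJ)/def2-SVP, 7.3 kcal/mol at B3LYP-D3(BJ)/6-31G(d), 9.4 kcal/mol at M06-2X/6-311+G(d,p), 11.3 kcal/mol at PBE0-D3(BJ)/def2-SVP and 10.3 kcal/mol at ωB97M-V/def2-TZVP.

How far does each of these move from the level that produced the geometries? The comparisons run pair by pair. For one pair, in electronic energy in the gas phase, the change from B3LYP-D3(BJ)/def2-SVP to B3LYP-D3(BJ)/6-31G(d)//B3LYP-D3(BJ)/def2-SVP moves the barrier, counted from the reactant at its lowest located minimum, by 0.4 kcal/mol, which counts as about the same. For a second pair, in electronic energy in the gas phase, the change from B3LYP-D3(BJ)/def2-SVP to M06-2X/6-311+G(d,p)//B3LYP-D3(BJ)/def2-SVP raises the barrier, counted from the reactant at its lowest located minimum, by 1.7 kcal/mol. For a third pair, in electronic energy in the gas phase, the change from B3LYP-D3(BJ)/def2-SVP to PBE0-D3(BJ)/def2-SVP//B3LYP-D3(BJ)/def2-SVP raises the barrier, counted from the reactant at its lowest located minimum, by 3.6 kcal/mol.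

Where does the step lead beyond the saddle point? Its far end holds the six-membered ring and dinitrogen, and the last question is how that end stands against the bicyclic reactant. The path has a -31.6 kcal/mol reaction energy in electronic energy between the minima at the two ends of the path at B3LYP-D3(BJ)/def2-SVP in the gas phase. The step shows a -33.8 kcal/mol reaction energy in electronic energy between the minima at the two ends of the path at ωB97M-V/def2-TZVP//B3LYP-D3(BJ)/def2-SVP in the gas phase.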